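Start at the reactant end of the path, before any bond has started to change. Two molecules are there, `N#CC[N:1]=[N+:8]=[N-:4]` and `c1cncc([C:3]#[CH:2])c1`: a small azide and a pyridine that carries an alkyne. The whole reaction as drawn is `N#CC[N:1]=[N+:8]=[N-:4].c1cncc([C:3]#[CH:2])c1>>N#CC[n:1]1[n:8][n:4][cH:2][c:3]1-c1cccnc1`. The step drawn here, read from left to right, is a 1,3-dipolar cycloaddition of an azide to an alkyne.

A synthetic chemist reads the azide as a chain of three nitrogens, N1, N8 and N4. N8, in the middle, carries the formal positive charge, and N4, at the end, carries the formal negative charge. N4 is bonded to N8 alone. N1 is the nitrogen joined to carbon, and that carbon is a methylene that bears a cyano group. N1 therefore carries a cyanomethyl group, with the cyano group one atom removed from it.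

On the alkyne, C2 is the terminal carbon and carries one hydrogen. C3 is the inner carbon and is bonded directly to the pyridine ring. One ring carbon stands between the ring nitrogen and the carbon that bears the alkyne.

Now draw the product, `N#CC[n:1]1[n:8][n:4][cH:2][c:3]1-c1cccnc1`. Two new bonds form, both between the two molecules. N1-C3 forms, joining the nitrogen with the cyanomethyl group to the carbon with the pyridine ring. N4-C2 forms, joining the end nitrogen to the carbon with the hydrogen. Nothing breaks outright as drawn. N8-N4 is drawn as a double bond in the azide and C3-C2 as a triple bond in the alkyne, and in the product each is a bond of the new ring.

That ring is a triazole of five atoms: N1, N8, N4, C2 and C3. Walking round it, N1 bears the cyanomethyl group and its neighbour C3 bears the pyridine ring, which puts the two groups on adjacent ring atoms. C2 keeps its hydrogen, and N8 and N4 bear no group. The formal charges of the azide are gone from the product as drawn. The cyano group and the pyridine ring come through as they went in.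

At B3LYP-D3(BJ)/def2-SVP in the gas phase: electronic energies, counted from the complex of the two partners; a bond's progress is the share made of its change in Wiberg bond order between the path's two ends. This step's barrier is 19.2 kcal/mol and its reaction energy -65.9 kcal/mol. The saddle point has N1-C3 at 2.26 Å (bond order 0.23) and N4-C2 at 2.11 Å (bond order 0.34). The 145 steps of its class, computed alike, have a median of 22% for how far the two forming bonds have come at the saddle point, and eight of ten lie between 21% and 24%; here it is 22% on the mean: this step lies at that median. Up to a reaction energy of -66.6 kcal/mol, their median, these steps make up the more downhill half, with saddle points at a median of 21%; the other half at 22%: within a point of each other: in this class the two halves do not part; this step is of the less downhill half. Three classes, computed alike and ordered by their median reaction energies, each with that median and, behind it, the median of how far the bonds have come at its saddle points: this step's class, 145 steps: -66.6 kcal/mol, 22%; a transfer of two hydrogens from formic acid to a carbonyl group, drawn as one step, 66 steps: -17.7 kcal/mol, 42%; a 1,3-shift of a silyl group from nitrogen to oxygen, 46 steps: +9.2 kcal/mol, 51%. Eight of ten or more of the steps of this step's class keep within 2 points of its median; allow for as much on a next step of the class.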